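I start with what the forecaster could see. It saw the drawn structures, the list of bonds that change, the method and the medium. It saw no energy, no length, no bond order. I put myself in the same seat before I look at anything else.

The whole step is `O=[N+]([O-])c1cccc([C:1]#[N+:3][O-:5])c1.COC(=O)[C:2]#[C:7]C(F)(F)F>>COC(=O)[c:2]1[c:1](-c2cccc([N+](=O)[O-])c2)[n:3][o:5][c:7]1C(F)(F)F`. I name the players. Partner A is `O=[N+]([O-])c1cccc([C:1]#[N+:3][O-:5])c1`, which bears C1, N3 and O5, and partner B is `COC(=O)[C:2]#[C:7]C(F)(F)F`, which bears C2 and C7. In partner A the carbon C1 hangs on a benzene ring that also carries a nitro group. C1 is bonded to N3, and N3 to O5. N3 is drawn with a plus charge and O5 with a minus charge. In partner B the alkyne carbon C2 bears the ester group. The other alkyne carbon, C7, bears the trifluoromethyl group.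

What must happen? C1-C2 forms. O5-C7 forms. These two new bonds close a ring made of C1, N3, O5, C7 and C2. I count five atoms. Nothing is cut open in the drawing.

Now the forecaster's line of thought. The forecaster reasoned that both molecules are electron-poor, and it thought that neither could donate strongly to the other. It expected this mismatch to keep the barrier from being very small. The forecaster argued that the product ring is a large gain in energy, so the saddle point should lie on the reactant side. It expected both forming bonds to be long there. On the two ends it made a distinction. The forecaster judged C2 to be the more electron-poor and more polarizable end of the alkyne (probably a mistake, since the ester makes the far carbon, C7, the electrophilic end), so in its view the carbon-carbon contact should be the tighter one. It thought that O5 would be held back by the pull of the nitro-bearing ring, and that the trifluoromethyl group on C7 would do little to help the new bond. The oxygen-carbon contact should therefore be the looser one.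

That is the forecast. I commit to it and turn to the calculation.

Geometry comes before energy. I ask where C1 and C2 stand at the saddle point, where the reacting atoms form a ring of five. The optimised structure has a C1-C2 distance of 2.30 Å at the transition state. The forecast of 2.15 Å for C1-C2 came out 0.15 Å too short, which counts as a hit. For scale, the finished ring shows a C1-C2 distance of 1.44 Å at the product end of the path.

Next the other contact. Here I find an O5-C7 distance of 2.18 Å at the transition state. On this length, the forecast of 2.35 Å for O5-C7 came out 0.17 Å too long. The guess that the oxygen-carbon contact would be the looser one did not hold: it is the shorter of the two. In the finished ring it ends as an O5-C7 distance of 1.34 Å at the product end of the path.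

Lengths of unlike bonds are awkward to set side by side. I want bond orders. A word on what they are: the bond orders are of Wiberg's kind, in the IAO basis, at B3LYP-D3(BJ)/def2-SVP. With that settled, the bond order of C1-C2 at the transition state, 0.23, and that of O5-C7, 0.23, are about the same. As shares of the whole change, C1-C2 stands at 19% of its change in bond order at the transition state, and O5-C7 stands at 20% of its change in bond order. The computed measure for all the changing bonds is a synchronicity of 0.97 at the transition state. The path itself is simple: along the path the bonds change in one stage.

How far along is the saddle point as a whole? On average the two forming bonds stand at 19% of their change in bond order at the transition state. As to its position, the blind forecast that the transition state would be early holds: this is an early transition state.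

Now I need energies. The convention once: what follows is electronic energy at ωB97M-V/def2-TZVP on geometries from B3LYP-D3(BJ)/def2-SVP in the gas phase wherever nothing else is named, with each barrier counted from the separated molecules.

I look at the cost of bending the two molecules into shape. The electronic distortion energy of partner A at B3LYP-D3(BJ)/def2-SVP in the gas phase, 15.7 kcal/mol, is larger than that of partner B, 7.9 kcal/mol. Against that cost stands the pull between them. The 15.7 kcal/mol of electronic energy to distort partner A, the 7.9 kcal/mol of electronic energy to distort partner B and the electronic interaction energy of -19.8 kcal/mol between them add up to the barrier of 3.8 kcal/mol in electronic energy above the separated molecules at B3LYP-D3(BJ)/def2-SVP in the gas phase.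

Where does the step end? The calculation gives a reaction energy of -89.1 kcal/mol in electronic energy between the separate, relaxed molecules of the two sides at ωB97M-V/def2-TZVP//B3LYP-D3(BJ)/def2-SVP in the gas phase.

Last, the height of the climb. The saddle point stands at a barrier of 7.8 kcal/mol in electronic energy above the separated molecules at ωB97M-V/def2-TZVP//B3LYP-D3(BJ)/def2-SVP in the gas phase. The blind forecast of 14.0 kcal/mol for the barrier in electronic energy above the separated molecules at ωB97M-V/def2-TZVP//B3LYP-D3(BJ)/def2-SVP in the gas phase came out 6.2 kcal/mol too high.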